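On seeing `C1CC[S:3]CC1.[CH3:5][F:1]>>C1CC[S+:3]([CH3:5])CC1.[F-:1]`, the forecaster reasoned that fluoride would be a very poor leaving group.

As drawn, from left to right, this step is a bimolecular alkylation of a sulfide by an alkyl halide to a sulfonium salt.

Partner A is `C1CC[S:3]CC1`, which bears S3, and partner B is `[CH3:5][F:1]`, which bears F1 and C5. Partner A is a six-membered ring with one sulfur atom, and partner B is a methyl group on fluorine. S3-C5 forms and C5-F1 breaks. Two neutral molecules go in, and a cation and an anion come out.

The forecaster reasoned that the carbon-fluorine bond was short and strong and that this step should be slow even in a polar medium. The forecaster expected an unfavourable energy balance because charge would be separated from two neutral partners and because the new sulfur-carbon bond should be weaker than the carbon-fluorine bond. It reasoned that such a step with a reluctant leaving group should have a late transition state. There the carbon-fluorine bond should be strongly stretched, and the sulfur-carbon bond should already be fairly well developed. The barrier should carry the cost of the poor leaving group and of the charge separation, which the medium should offset only in part.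

A sceptic wants each of these claims tested in turn, and the first thing to establish is the shape of the path. Along the path the bonds change in one stage.

How long is the bond that must go? The calculation has C5-F1 measuring 1.41 Å at the reactant end of the path, and the optimised saddle point has C5-F1 measuring 1.94 Å at the transition state. The forecast of 1.92 Å for C5-F1 came out 0.02 Å too short, which counts as a hit.

And the bond that must form? The computed path holds S3-C5 measuring 1.81 Å at the product end of the path, and the saddle point holds S3-C5 measuring 2.28 Å at the transition state. The forecast of 2.20 Å for S3-C5 came out 0.08 Å too short, which counts as a hit.

What does it cost to bring the atoms to these positions? That question needs a stated convention: energies are given in electronic energy at B3LYP-D3(BJ)/ma-def2-SVP (with p functions on hydrogen) in a conductor-like polarizable continuum model of acetonitrile, unless something else is named, and a barrier is counted from the complex of the two partners; the geometries were optimised in that medium too. Each partner has to be bent into shape, and the electronic distortion energy of partner B at B3LYP-D3(BJ)/ma-def2-SVP (with p functions on hydrogen) in a conductor-like polarizable continuum model of acetonitrile, 39.6 kcal/mol, is larger than that of partner A, 0.2 kcal/mol.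

And the contact between the two once they are bent? The computed structures give an electronic interaction energy of -16.3 kcal/mol between the two distorted partners at the transition state at B3LYP-D3(BJ)/ma-def2-SVP (with p functions on hydrogen) in a conductor-like polarizable continuum model of acetonitrile.

How high is the climb, then? From the separated molecules the calculation arrives at a 23.5 kcal/mol barrier in electronic energy above the separated molecules at B3LYP-D3(BJ)/ma-def2-SVP (with p functions on hydrogen) in a conductor-like polarizable continuum model of acetonitrile.

From the complex the height comes out as a 25.6 kcal/mol barrier in electronic energy above the complex of the two partners at B3LYP-D3(BJ)/ma-def2-SVP (with p functions on hydrogen) in a conductor-like polarizable continuum model of acetonitrile, and the blind forecast of 30.0 kcal/mol for the barrier in electronic energy above the complex of the two partners at B3LYP-D3(BJ)/ma-def2-SVP (with p functions on hydrogen) in a conductor-like polarizable continuum model of acetonitrile came out 4.4 kcal/mol too high.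

The depth of the complex is no sharp number here: in a double-zeta basis close partners borrow each other's basis functions, and that lowers both the complex and the transition state by a few kcal/mol against the separated molecules.

Where does the step end in energy? The two minima stand apart by a 4.4 kcal/mol reaction energy in electronic energy between the minima at the two ends of the path at B3LYP-D3(BJ)/ma-def2-SVP (with p functions on hydrogen) in a conductor-like polarizable continuum model of acetonitrile.

What of the frontier orbitals of the two partners, taken apart? The gap from the HOMO of partner B to the LUMO of partner A, 10.1 eV, is larger than the gap from the HOMO of partner A to the LUMO of partner B, 6.6 eV.

The energies leave open what has happened to the electrons at the top of the climb, and for that the bonding has to be examined directly. Bond orders are Wiberg bond orders in the IAO basis and charges are IAO charges.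

On the sulfur side the path runs from S3 with a charge of 0.00 e at the reactant end of the path to S3 with a charge of 0.32 e at the transition state. On the fluorine side it runs from F1 with a charge of -0.37 e at the reactant end of the path to F1 with a charge of -0.74 e at the transition state. The carbon between them spans C5 with a charge of -0.08 e at the reactant end of the path and C5 with a charge of -0.22 e at the transition state.

One question remains: how far have the two bonds come? The saddle point carries a bond order of 0.54 for S3-C5 and a bond order of 0.34 for C5-F1. In terms of progress, S3-C5 stands at 53% of its change in bond order, and C5-F1 stands at 63% of its change in bond order. The two forming and breaking bonds have made 58% of their change in bond order on average.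

The blind forecast that the transition state would be late does not hold: the transition state is central.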